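Read as drawn, the reactant `O=[c:3]1[o:4][n:5][c:2](-[c:8]2ccc(C3OCCO3)nc2)[o:1]1` is built around a five-membered ring of C2, O1, C3, O4 and N5. C3 carries the exocyclic carbonyl oxygen and sits between the ring oxygens O1 and O4. O4 is bonded to N5, N5 is doubly bonded to C2, and C2 is bonded to O1. The pyridine ring is attached to C2 through its carbon C8, and that ring also carries a cyclic acetal. The step as drawn is `O=[c:3]1[o:4][n:5][c:2](-[c:8]2ccc(C3OCCO3)nc2)[o:1]1>>O=[C:3]=[O:4].c1c[c:8]([N:5]=[C:2]=[O:1])cnc1C1OCCO1`.

As drawn, from left to right, this step is a loss of carbon dioxide from a dioxazolone to an isocyanate (the Lossen type).

C3 and O4 end up in carbon dioxide, `O=[C:3]=[O:4]`, and N5, C2 and O1 end up in the isocyanate `[O:1]=[C:2]=[N:5][c:8]1ccc(C2OCCO2)nc1`, with C8 on N5. C8-N5 forms, while C8-C2, N5-O4 and C3-O1 break.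

From these structures the forecaster reasoned that N5-O4 would be the weakest link of the ring. It reasoned that this bond would stretch as carbon dioxide started to depart. The forecaster expected C8-C2 to loosen only once the nitrogen had become electron-deficient. The shift of the pyridyl group from C2 to N5 would therefore trail the cleavage of N5-O4. The forecaster concluded that the path would run in two stages, with extrusion coming first and migration second. The forecaster judged that the transition state would lie central on the way from reactant to product. It inferred the height of the barrier from two bonds being cleaved before any compensating bond would form.

Now to the path itself. For the energies that come next, barriers are counted from the minimum at the reactant end of the path; unless something else is named they are given in electronic energy, in the gas phase, at B3LYP-D3(BJ)/def2-SVP. The charges are IAO charges and the bond orders are of Wiberg's kind, in the IAO basis.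

Where does the transition state lie? The transition state lies at 37% of the stretch of the path in which the bonds change. The blind forecast that the transition state would be central holds: the four forming and breaking bonds have made 45% of their change in bond order at the transition state, on average: by that measure (under 40% early, over 60% late) it is central; where it lies on the way, in per cent of the stretch, is another measure.

How high is that saddle point? The calculation gives a 44.4 kcal/mol barrier in electronic energy above the minimum at the reactant end of the path at ωB97M-V/def2-TZVP//B3LYP-D3(BJ)/def2-SVP in the gas phase. The path itself has a 41.7 kcal/mol barrier in electronic energy above the minimum at the reactant end of the path at B3LYP-D3(BJ)/def2-SVP in the gas phase. The blind forecast of 32.0 kcal/mol for the barrier in electronic energy above the minimum at the reactant end of the path at B3LYP-D3(BJ)/def2-SVP in the gas phase was 9.7 kcal/mol too low.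

C8 and N5 are the atoms to watch at the next point: 49% into the stretch of the path in which the bonds change, the electronic energy at B3LYP-D3(BJ)/def2-SVP in the gas phase stands at 38.0 kcal/mol above the minimum at the reactant end of the path; C8-N5 is 2.01 Å long (bond order 0.32), C8-C2 is 1.56 Å long (0.74), N5-O4 is 2.12 Å long (0.14), C3-O1 is 2.31 Å long (0.09).

Do the bonds change together or one after the other? C3-O1 reaches half of its change at 19% of the stretch of the path in which the bonds change, and N5-O4 reaches half of its change at 31% of that stretch. C8-N5 reaches half of its change at 62% of that stretch, and C8-C2 reaches half of its change at 63% of that stretch. The blind forecast that N5-O4 would change before C8-C2 along the path holds: along the path N5-O4 changes before C8-C2. On the shape of the path, the forecast that the path would run in two stages does not hold: the path has a single stage.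

The bond to inspect now is C8-N5: 97% into the stretch of the path in which the bonds change, the electronic energy at B3LYP-D3(BJ)/def2-SVP in the gas phase stands at 15.0 kcal/mol below the minimum at the reactant end of the path; C8-N5 is 1.44 Å long (bond order 0.93), C8-C2 is 2.02 Å long (0.09), N5-O4 is 2.70 Å long (0.00), C3-O1 is 2.58 Å long (0.01).

At 97% of that stretch the path is not yet at its end: the energy there lies 31.9 kcal/mol above the minimum at the product end of the path. Overall the step shows a reaction energy of -46.9 kcal/mol in electronic energy between the minima at the two ends of the path at B3LYP-D3(BJ)/def2-SVP in the gas phase.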